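Take the step as drawn: `CO/[CH:9]=[CH:8]/COC/[CH:4]=[CH:5]/[CH:7]=[CH:6]/Cl>>CO[C@H:9]1[C@@H:8]2COC[C@@H:4]2[CH:5]=[CH:7][C@@H:6]1Cl`. A methoxy group sits on C9 and a chlorine atom on C6, so both of these substituents stand on the atoms of the new bond C6-C9. C4 and C8 each carry a methylene carbon, and those two methylene carbons share one oxygen atom. The chain C4, C5, C7, C6 holds two double bonds in a row, and C8 and C9 share a third. The step drawn here, read from left to right, is an intramolecular Diels-Alder reaction. Two bonds form, C4-C8 and C6-C9. C5-C7 rises to a double bond, while C4-C5, C7-C6 and C8-C9 each drop to a single bond. The drawn product has a six-membered carbon ring and a five-membered ring holding the oxygen, and the two rings share one bond.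

What has to be known before anyone quotes a barrier for this? From which structure is it counted, and how much of the number depends on the method? To fix the terms, unless something else is named, an energy here is an electronic energy at ωB97M-V/def2-TZVP on geometries from B3LYP-D3(BJ)/def2-SVP in the gas phase and a barrier is counted from the reactant at its lowest located minimum. For this saddle point the calculation arrives at a 32.8 kcal/mol barrier above the reactant at its lowest located minimum, in electronic energy at ωB97M-V/def2-TZVP//B3LYP-D3(BJ)/def2-SVP in the gas phase.

Is that the only honest starting point? All the reacting atoms belong to one molecule, so there are no two partners to separate. The path, however, has its own minimum at the reactant end. Counted from there, the same saddle point has a 29.7 kcal/mol barrier above the minimum at the reactant end of the path, in electronic energy at ωB97M-V/def2-TZVP//B3LYP-D3(BJ)/def2-SVP in the gas phase.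

And the method? Keep the geometries and change only the energy evaluation: with the saddle point and the minima on both sides kept as optimised at B3LYP-D3(BJ)/def2-SVP, the barrier in electronic energy above the reactant at its lowest located minimum in the gas phase comes to 27.6 kcal/mol at B3LYP-D3(BJ)/def2-SVP, 35.3 kcal/mol at B3LYP/6-31G(d), 26.9 kcal/mol at B3LYP-D3(BJ)/6-31G(d), 25.6 kcal/mol at PBE0-D3(BJ)/def2-SVP and 32.8 kcal/mol at ωB97M-V/def2-TZVP. How far does each change carry the barrier away from the value at the level of the geometries themselves? Take the removal of the dispersion correction along with the change of basis: in electronic energy in the gas phase, the change from B3LYP-D3(BJ)/def2-SVP to B3LYP/6-31G(d)//B3LYP-D3(BJ)/def2-SVP raises the barrier, counted from the reactant at its lowest located minimum, by 7.7 kcal/mol. With the correction kept and only the basis changed, in electronic energy in the gas phase, the change from B3LYP-D3(BJ)/def2-SVP to B3LYP-D3(BJ)/6-31G(d)//B3LYP-D3(BJ)/def2-SVP moves the barrier, counted from the reactant at its lowest located minimum, by 0.7 kcal/mol: the two values count as about the same. For the change of functional, in electronic energy in the gas phase, the change from B3LYP-D3(BJ)/def2-SVP to PBE0-D3(BJ)/def2-SVP//B3LYP-D3(BJ)/def2-SVP lowers the barrier, counted from the reactant at its lowest located minimum, by 2.0 kcal/mol.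

Where does the step lead? The step carries a -37.5 kcal/mol reaction energy between the minima at the two ends of the path, in electronic energy at ωB97M-V/def2-TZVP//B3LYP-D3(BJ)/def2-SVP in the gas phase. It also carries a -32.8 kcal/mol reaction energy between the minima at the two ends of the path, in electronic energy at B3LYP-D3(BJ)/def2-SVP in the gas phase.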